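Step for these notes: `C=[C:5]([C:8](N)=O)/[CH:9]=[C:1](/N)[CH3:3]>>C=[C:5]=[CH:9][C:1](N)=[CH2:3].N[CH:8]=O`. In this step, as in every member of its class, a carbon-hydrogen bond forms, a carbon-carbon bond breaks, a carbon-hydrogen bond breaks, two carbon-carbon single bonds become double bonds and a carbon-carbon double bond becomes a single bond; the members are steps that start from one molecule, all from two public data sets and recomputed here. Membership goes by the changing bonds and by which of them share an atom, not by what else the molecule bears; the largest member has 9 non-hydrogen atoms.

C8-H3 has to be made; C3-H3 and C8-C5 have to be broken. The lone reactant, `C=[C:5](/[CH:9]=[C:1](\[CH3:3])N)[C:8](N)=O`, is an open-chain diene. A terminal methylene is double-bonded to C5, C5 is singly bonded to C9, and C9 is double-bonded to C1. C5 also carries the carbonyl carbon C8, which bears an amino group and a doubly bonded oxygen. C9 carries one hydrogen. C1 carries a second amino group and the methyl carbon C3, and H3 is one of the three hydrogens on C3. Note the unbranched chain C8, C5, C9, C1, C3, with C8 and C3 at its two ends. In the same step, C3-C1 rises to a double bond, C1-C9 drops to a single bond and C5-C9 rises to a double bond. At the saddle point the reacting atoms, the five of that chain and H3, form a ring of six atoms. Two molecules come out. One is `C=[C:5]=[CH:9][C:1](=[CH2:3])N`, an allene: C5 now stands between two double bonds, one to C9 and one to the terminal methylene, and C1 bears a new methylene end, C3. The other is `N[CH:8]=O`, formamide, where C8 now bears the former H3.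

The two barriers told here count from the minimum at the reactant end of the path; in this class one molecule passes through the saddle point; all at B3LYP-D3(BJ)/def2-SVP, geometries and harmonic frequencies too, as an ideal gas at 298.15 K and 1 atm. A Gibbs free energy of activation adds to the electronic barrier the changes in zero-point energy, thermal enthalpy and, times minus the temperature, entropy. This step has an electronic barrier of 74.0 kcal/mol; in free energy it stands at 69.4 kcal/mol: a correction of -4.6 kcal/mol. Counted over 30 of the class's steps, the correction has a median of -4.2 kcal/mol; the middle four fifths reach from -5.5 kcal/mol to -2.7 kcal/mol; the step told here lies inside that range. A margin of 1.5 kcal/mol around the electronic barrier less 4.2 kcal/mol took in at least four in five of these steps: keep it for a further step. Tried on this step: 74.0 kcal/mol with 4.2 kcal/mol taken off comes to 69.8 kcal/mol; the calculation gives 69.4 kcal/mol: 0.4 kcal/mol off, inside the margin.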